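Start with the groups that sit on the reacting atoms in this drawing: `C[C:5](=O)[N:7](C)/[C:8](C)=[N:6]/c1cc(F)cc(F)c1>>C[C:5](=O)[N:6](c1cc(F)cc(F)c1)/[C:8](C)=[N:7]/C`. The step drawn here, read from left to right, is a 1,3-shift of an acyl group between the two nitrogens of an amidine.

What do you find on the left? C8 carries a methyl group and stands between the two nitrogens. N7 is joined to C8 by a single bond, and it bears a methyl group and an acetyl group, whose carbonyl carbon is C5. N6 is joined to C8 by a double bond, and it bears a phenyl ring with a fluorine on each of its two meta positions.

What do you find on the right? This molecule is an isomer of the first. N6 now bears both the fluorinated phenyl ring and the acetyl group, and its bond to C8 is a single bond. N7 has the methyl group as its one substituent besides C8, and it is now the doubly bonded nitrogen.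

Which bonds change? C5-N6 forms and C5-N7 breaks: C5 passes from N7 to N6, with its oxygen and its methyl group on it. N7-C8 rises to a double bond, and C8-N6 drops to a single bond.

How many atoms separate the nitrogens between which C5 passes? One, and that atom is C8.

No structure was relaxed in a solvent model: each such model acts on the gas-phase geometries as they are; every barrier is taken from the reactant at its lowest located minimum; every barrier here is an electronic energy at B3LYP-D3(BJ)/def2-SVP. In the gas phase this step's barrier is 30.3 kcal/mol; in a conductor-like polarizable continuum model of toluene it is 28.6 kcal/mol; the shift with the change of medium is -1.7 kcal/mol. Looking at all 86 counted steps of this class, a median shift of -1.1 kcal/mol is found, and a span of -2.0 kcal/mol to -0.4 kcal/mol for eight of ten; this step is one of the counted; it lies within that span. For a further step that belongs to this class, take 1.1 kcal/mol off the value in the gas phase, and the result estimates that step's barrier in the conductor-like model of toluene, in most cases within 0.9 kcal/mol, the span's greatest distance from the median; the margin speaks of the shift alone and leaves open whether the continuum model is right; more than half of the median shift is margin here (0.9 kcal/mol of 1.1 kcal/mol): the direction carries to a further step, the size much less so. Worked through for this step, 30.3 kcal/mol less 1.1 kcal/mol equals 29.2 kcal/mol; the calculation in the conductor-like model of toluene gives 28.6 kcal/mol, a distance of 0.6 kcal/mol, inside the margin; had nothing been taken off, 1.7 kcal/mol would lie between the two.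

How often such an estimate holds was counted on some computed cases of the class; for further cases it may hold less often.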